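`CO[B:9](OC)[CH2:2][C:8](c1ccccc1Cl)=[O:6]`

Boron B9 sits on the methylene carbon C2 and carries two methoxy groups. C2 is joined to the carbonyl carbon C8, which also bears an ortho-chlorophenyl ring, and O6 is the carbonyl oxygen. The step as drawn is `CO[B:9](OC)[CH2:2][C:8](c1ccccc1Cl)=[O:6]>>CO[B:9](OC)[O:6][C:8](c1ccccc1Cl)=[CH2:2]`. As drawn, from left to right, this step is a 1,3-shift of boron from carbon to oxygen in an alpha-boryl ketone. B9-C2 breaks and B9-O6 forms, while C2-C8 rises to a double bond and C8-O6 drops to a single bond. In the product, boron carries three oxygens and no carbon.

The forecaster reasoned that a boron-oxygen bond would be much stronger than the boron-carbon bond it would replace. It reasoned that this gain should outweigh trading a carbon-oxygen double bond for a weaker carbon-carbon double bond. The forecaster expected the reaction to run clearly downhill. For the barrier, one would expect the carbonyl oxygen to reach the empty p orbital on boron early. The forecaster reasoned that the two methoxy groups would reduce the Lewis acidity of boron and raise the barrier somewhat. It also expected the four-membered geometry to cost energy at the transition state.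

Now the height of the climb. Energies are given in electronic energy at ωB97M-V/def2-TZVP//B3LYP-D3(BJ)/def2-SVP in the gas phase, unless something else is named, and a barrier is counted from the reactant at its lowest located minimum. For this shift the calculation gives a barrier in electronic energy above the reactant at its lowest located minimum at ωB97M-V/def2-TZVP//B3LYP-D3(BJ)/def2-SVP in the gas phase that comes to 25.3 kcal/mol. The blind forecast of 20.0 kcal/mol for the barrier in electronic energy above the reactant at its lowest located minimum at ωB97M-V/def2-TZVP//B3LYP-D3(BJ)/def2-SVP in the gas phase came out 5.3 kcal/mol too low.

A chemist planning a reaction still has to choose which barrier to quote, because one saddle point carries several. Zero-point energy comes first, with a barrier in electronic energy with zero-point energy above the reactant at its lowest located minimum at ωB97M-V/def2-TZVP//B3LYP-D3(BJ)/def2-SVP in the gas phase that comes to 23.7 kcal/mol. Enthalpy comes next, with a barrier in enthalpy above the reactant at its lowest located minimum at ωB97M-V/def2-TZVP//B3LYP-D3(BJ)/def2-SVP in the gas phase that comes to 23.4 kcal/mol.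

Reaching the saddle point has one figure tied directly to how fast a step runs at a given temperature, the height once heat and disorder are both counted in. The harmonic treatment gives a barrier in free energy (harmonic, 1 atm) above the reactant at its lowest located minimum at ωB97M-V/def2-TZVP//B3LYP-D3(BJ)/def2-SVP in the gas phase that comes to 24.2 kcal/mol. Handling the low modes after Grimme gives a barrier in free energy (low modes after Grimme, 1 atm) above the reactant at its lowest located minimum at ωB97M-V/def2-TZVP//B3LYP-D3(BJ)/def2-SVP in the gas phase that comes to 24.1 kcal/mol. The standard state comes last, and there the calculation has a barrier in free energy (harmonic, 1 M) above the reactant at its lowest located minimum at ωB97M-V/def2-TZVP//B3LYP-D3(BJ)/def2-SVP in the gas phase that comes to 24.2 kcal/mol. The low-mode treatment on that standard state gives a barrier in free energy (low modes after Grimme, 1 M) above the reactant at its lowest located minimum at ωB97M-V/def2-TZVP//B3LYP-D3(BJ)/def2-SVP in the gas phase that comes to 24.1 kcal/mol.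

Where does the count start? The minimum at the reactant end of the path is a starting point of its own, and from it the climb is a barrier in electronic energy above the minimum at the reactant end of the path at ωB97M-V/def2-TZVP//B3LYP-D3(BJ)/def2-SVP in the gas phase that comes to 24.7 kcal/mol.

Last comes where the step leads. The path ends with a reaction energy of -10.9 kcal/mol in electronic energy between the minima at the two ends of the path at ωB97M-V/def2-TZVP//B3LYP-D3(BJ)/def2-SVP in the gas phase. The same two ends also show a reaction energy of -11.2 kcal/mol in electronic energy between the minima at the two ends of the path at B3LYP-D3(BJ)/def2-SVP in the gas phase. The calculation also has a reaction energy of -12.6 kcal/mol in electronic energy between the separate, relaxed molecules of the two sides at ωB97M-V/def2-TZVP//B3LYP-D3(BJ)/def2-SVP in the gas phase. The blind forecast of -12.0 kcal/mol for the reaction energy in electronic energy between the separate, relaxed molecules of the two sides at ωB97M-V/def2-TZVP//B3LYP-D3(BJ)/def2-SVP in the gas phase came out 0.6 kcal/mol too high, which counts as a hit.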